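Bonds to track in `C[C:5]1(C)[S:4][CH:9]=[CH:6][CH:7]=[C:8]1C(F)(F)F>>C[C:5](C)=[C:8](C(F)(F)F)/[CH:7]=[CH:6]\[CH:9]=[S:4]`: S4-C5 is the bond that breaks. As drawn, from left to right, this step is a six-electron ring opening of a 2H-thiopyran, in which the bond from sulfur to the saturated ring carbon breaks, to an open-chain thiocarbonyl compound with a cis middle double bond. The reactant is a six-membered ring of S4, C5, C8, C7, C6 and C9. C5 is the saturated ring carbon: it carries two methyl groups and is bonded to S4 and C8. C8 carries the trifluoromethyl group and has a double bond to C7. C7 and C6 each carry one hydrogen and are joined by a single bond. C6 has a double bond to C9, which carries one hydrogen and has a single bond to S4. Sulfur has no substituent in the ring. With S4-C5 broken, the product is an open chain with S4 at one end and C5 at the other. S4-C9 rises to a double bond, and S4 is now a terminal thiocarbonyl sulfur. C5-C8 rises to a double bond, as does C7-C6. C8-C7 drops to a single bond, and C6-C9 drops to a single bond. Gas phase, electronic energies, barriers from the reactant at its lowest located minimum; the geometries come from B3LYP-D3(BJ)/def2-SVP. +7.1 kcal/mol: by so much this step's barrier moves from B3LYP-D3(BJ)/def2-SVP, 24.8 kcal/mol, to ωB97M-V/def2-TZVP, 31.9 kcal/mol. The moves of 290 steps computed alike in its class have the median +8.0 kcal/mol; eight of ten moves range from +7.2 kcal/mol to +8.5 kcal/mol: this step lies under the lower end of that span. For a next step computed alike expect the barrier at ωB97M-V/def2-TZVP within 0.8 kcal/mol of its barrier at B3LYP-D3(BJ)/def2-SVP plus the class's median: no fewer than eight of ten counted steps lay within the allowance. This step's own barriers, 24.8 kcal/mol at B3LYP-D3(BJ)/def2-SVP and 31.9 kcal/mol at ωB97M-V/def2-TZVP, differ by 7.1 kcal/mol; the sum with the median, 32.8 kcal/mol, is 0.9 kcal/mol off, outside the allowance. This step is one of the 290 steps counted.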